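Two aldehydes meet the same chlorinated diene, and the pentafluorophenyl case is drawn as `Cl/[CH:7]=[CH:6]/[CH:8]=[CH2:1].Fc1c(F)c(F)c(C[CH:3]=[O:2])c(F)c1F>>Fc1c(F)c(F)c(C[C@@H:3]2[C@@H:7](Cl)[CH:6]=[CH:8][CH2:1][O:2]2)c(F)c1F`. The diene is `[CH2:1]=[CH:8]/[CH:6]=[CH:7]/Cl`, with chlorine on its end carbon C7 and a plain methylene at the other end, C1. One aldehyde is `[O:2]=[CH:3]Cc1c(F)c(F)c(F)c(F)c1F`, the other is `[O:2]=[CH:3]CF`. Two bonds form: C7-C3 joins the chlorine-bearing carbon to the carbonyl carbon, and C1-O2 joins the other end of the diene to the carbonyl oxygen. C3-O2, C1-C8 and C6-C7 drop to single bonds, and C6-C8 rises to a double bond. Both members are taken through an exo transition state, with the reacting atoms in a ring of six atoms.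

The one change sits on the methylene carbon next to C3, which bears a pentafluorophenyl ring in one aldehyde and a fluorine in the other. Neither group stands on an atom that gains a bond.

From these structures the forecaster reasoned that the barrier would depend chiefly on how electron-poor the carbonyl was. It reasoned that a fluorine on the methylene carbon would pull density strongly from the carbonyl. The forecaster thought the ring would also pull, but that its pull would arrive milder at the carbonyl. The forecaster expected the fluoro member to have the lower barrier, and it guessed a size for the gap.

What follows is electronic energy at ωB97M-V/def2-TZVP on geometries from B3LYP-D3(BJ)/def2-SVP in the gas phase, with each barrier counted from the separated molecules, wherever nothing else is named. On the order of the two members, the blind forecast that the fluoro member would have the lower barrier holds: the barrier in electronic energy above the separated molecules at ωB97M-V/def2-TZVP//B3LYP-D3(BJ)/def2-SVP in the gas phase for the pentafluorophenyl member, 26.7 kcal/mol, is higher than that for the fluoro member, 24.5 kcal/mol. The blind forecast of 1.5 kcal/mol for the gap by which the fluoro member would lie below the other, both barriers taken in electronic energy above the separated molecules at ωB97M-V/def2-TZVP//B3LYP-D3(BJ)/def2-SVP in the gas phase, came out 0.7 kcal/mol too small, which counts as a hit. Between the two aldehydes, the barrier in electronic energy above the separated molecules at ωB97M-V/def2-TZVP//B3LYP-D3(BJ)/def2-SVP in the gas phase of the fluoro member lies 2.2 kcal/mol below that of the pentafluorophenyl member.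

Now to the transition states. The changed group stands on the carbon joined to C3. The bond to ask about next is C7-C3, which forms at that carbonyl carbon. C7-C3 at the transition state of the fluoro member, 2.11 Å, is shorter than that bond at the transition state of the pentafluorophenyl member, 2.15 Å. C1-O2 closes at the oxygen, on the other side of C3 from the changed group. C1-O2 at the transition state of the fluoro member, 2.00 Å, is longer than that bond at the transition state of the pentafluorophenyl member, 1.96 Å.

How far has each bond come? By bond order is meant the Wiberg bond order in the IAO basis, at B3LYP-D3(BJ)/def2-SVP. C7-C3 and C1-O2 are about equally far along at the transition state of the pentafluorophenyl member. Setting the two members side by side, the two members are about the same in the mean share of their change in bond order that the two forming bonds have made and the synchronicity, all at the transition state.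

Both paths end in the closed ring, and the reaction energy in electronic energy between the separate, relaxed molecules of the two sides at ωB97M-V/def2-TZVP//B3LYP-D3(BJ)/def2-SVP in the gas phase for the pentafluorophenyl member, -29.6 kcal/mol, and that for the fluoro member, -29.9 kcal/mol, are about the same. Finally, the barrier in electronic energy above the separated molecules at B3LYP-D3(BJ)/def2-SVP in the gas phase for the pentafluorophenyl member, 19.5 kcal/mol, is higher than that for the fluoro member, 17.2 kcal/mol.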